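`Br/[CH:6]=[CH:1]/[CH:8]=[CH2:5].C[C:4]#[C:2]C#N`

Are the bonds C5-C4 and C6-C2 there on the left of this reaction, and which bonds are gone on the right? Look at it as drawn: `Br/[CH:6]=[CH:1]/[CH:8]=[CH2:5].C[C:4]#[C:2]C#N>>C[C:4]1=[C:2](C#N)[C@H:6](Br)[CH:1]=[CH:8][CH2:5]1`. The step drawn here, read from left to right, is a Diels-Alder reaction with an alkyne as the dienophile. On the left you have two molecules. One is an open chain of four carbons, C6, C1, C8 and C5, with double bonds at C1-C6 and C5-C8, a bromine on C6 and a methylene end at C5. The other is an alkyne with the triple bond C4-C2, a methyl group on C4 and a cyano group on C2. On the right you have one molecule, built on a six-membered ring. What is new there? C5-C4 forms, joining the methylene end to the carbon with the methyl group, and C6-C2 forms, joining the carbon with the bromine to the carbon with the cyano group. And what is gone? No pair of bonded atoms comes apart. C1-C6 drops to a single bond, C5-C8 drops to a single bond, and C8-C1 rises to a double bond. C4-C2, triple on the left, is a double bond on the right. C6 holds the bromine, a hydrogen, C1 and C2, and the product is drawn with a defined configuration at that carbon. Each reaction energy is taken between the separate, relaxed molecules of the two sides; electronic energies in the gas phase are used throughout; one set of geometries, optimised at B3LYP-D3(BJ)/def2-SVP, serves both levels. This step's reaction energy reads -54.8 kcal/mol at B3LYP/def2-SVP and -64.3 kcal/mol at B3LYP-D3(BJ)/def2-SVP; that is a shift of -9.5 kcal/mol. In this class, with 393 steps counted, shifts run from -11.8 kcal/mol to -7.0 kcal/mol in eight cases of ten, with a median of -9.3 kcal/mol; not among those counted, this step lies inside that span. As to a further step of the class, its reaction energy at B3LYP/def2-SVP less 9.3 kcal/mol stands for the one at B3LYP-D3(BJ)/def2-SVP, with a margin of 2.5 kcal/mol, that span's farthest reach from its median; it is the shift's spread that the margin measures: how near either level comes to the true value is another matter. Worked on this step, -54.8 kcal/mol less 9.3 kcal/mol makes -64.1 kcal/mol, against -64.3 kcal/mol at B3LYP-D3(BJ)/def2-SVP, 0.2 kcal/mol away, inside the margin; if the 9.3 kcal/mol is left out, the gap comes to 9.5 kcal/mol.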